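`COC(OC)c1cc[c:5]([N+:8]#[C-:3])cc1`

Let us start with what is on the board. A benzene ring carries two groups para to each other. At ring carbon C5 sits N8, with a formal positive charge, and N8 is triply bonded to the terminal C3, with a formal negative charge. At the opposite ring carbon, three ring bonds from C5, sits a carbon bearing two methoxy groups and one hydrogen.

We write out the whole step: `COC(OC)c1cc[c:5]([N+:8]#[C-:3])cc1>>COC(OC)c1cc[c:5]([C:3]#[N:8])cc1`. As drawn, from left to right, this step is a rearrangement of an isocyanide to a nitrile.

On the right-hand side C3 is bonded to C5 and to N8, N8 is the terminal atom, and the formal charges are gone. Reading across, C5-C3 forms and C5-N8 breaks, in the same step. The ring and the methoxy groups stand on both sides as drawn.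

The saddle point between these two structures and the minima on both sides are optimised at B3LYP-D3(BJ)/def2-SVP in the gas phase. We then add single points at two other levels on those same structures.

That leaves us two open questions. How high is the saddle point, and how far does the number differ from one of these levels to the next? One convention comes before any energy: barriers are counted from the reactant at its lowest located minimum; unless something else is named they are given in electronic energy, in the gas phase, at B3LYP-D3(BJ)/def2-SVP.

We begin with the differences. What does the single point with the other basis set do to the barrier? Set against B3LYP-D3(BJ)/def2-SVP, B3LYP/6-31G(d)//B3LYP-D3(BJ)/def2-SVP lowers the barrier, counted from the reactant at its lowest located minimum, by 3.4 kcal/mol, both in electronic energy in the gas phase (this shift includes the effect of dropping the dispersion correction).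

And the single point that keeps the basis set of the optimisation? Set against B3LYP-D3(BJ)/def2-SVP, B3LYP/def2-SVP//B3LYP-D3(BJ)/def2-SVP moves the barrier, counted from the reactant at its lowest located minimum, by 0.3 kcal/mol, which counts as about the same, both in electronic energy in the gas phase.

Now we write the barriers themselves on the board. In the calculation, the barrier in electronic energy above the reactant at its lowest located minimum in the gas phase, always with the saddle point and the minima on both sides as optimised at B3LYP-D3(BJ)/def2-SVP, comes to 42.2 kcal/mol at B3LYP-D3(BJ)/def2-SVP, 38.7 kcal/mol at B3LYP/6-31G(d) and 41.9 kcal/mol at B3LYP/def2-SVP.

There remains the energy of the step as a whole, the product set against the reactant. For the first single point we write down a -21.6 kcal/mol reaction energy in electronic energy between the separate, relaxed molecules of the two sides at B3LYP/6-31G(d)//B3LYP-D3(BJ)/def2-SVP in the gas phase. Next to it stands a -19.5 kcal/mol reaction energy in electronic energy between the separate, relaxed molecules of the two sides at B3LYP/def2-SVP//B3LYP-D3(BJ)/def2-SVP in the gas phase. The level of the optimisation itself completes the row with a -19.3 kcal/mol reaction energy in electronic energy between the separate, relaxed molecules of the two sides at B3LYP-D3(BJ)/def2-SVP in the gas phase.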